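Student: You quote several barriers for this one step, so which number is the barrier?

Tutor: Let us begin with the structures as drawn: `CN(c1ccc(cc1)[C@H]1C2=C(/C(C[N:9](C2)C)=C/c2ccc(cc2)N(C)C)NC(=S)N1)C.[CH3:8][Br:4]>>N(c1ccc(cc1)/C=C1\C[N+:9](CC2=C1NC(=S)N[C@H]2c1ccc(cc1)N(C)C)(C)[CH3:8])(C)C.[Br-:4]`. On the left, N9 carries a methyl group and two methylene carbons, and C8 carries three hydrogens and Br4. On the right, N9 is bonded to four carbons and bears a formal positive charge, while Br4 stands alone as bromide. The bond N9-C8 forms and C8-Br4 breaks. In kind, the step is an SN2 attack on an alkyl halide by a tertiary amine.

Every number I quote belongs to one saddle point, so the open questions concern the count. How high does that saddle point stand? Which kind of energy is being compared? From which zero does the count begin?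

One convention covers what comes next: the scale is gas-phase electronic energy, from the isolated molecules, unless noted. Both geometries and energies were taken from OrbMol v2 (a neural network potential). In this setting the step has a 16.8 kcal/mol barrier, in electronic energy, above the separate molecules. The barrier comes from a single starting conformer.

Now turn to the kind of energy. The treatment of low modes after Grimme gives each vibration an entropy between that of a harmonic oscillator and that of a free rotor, the softer the vibration the closer to the rotor, while zero-point energy and enthalpy stay harmonic. With that treatment the same saddle point carries a 29.9 kcal/mol barrier, in free energy (Grimme's treatment of low modes, 1 atm and 298 K), above the isolated molecules. The barrier counted from the isolated molecules rises by 13.1 kcal/mol once free energy takes the place of electronic energy.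

Next, what is the zero? Two partners offer a choice: the molecules apart, or the two in contact as a pair. Taking the pair, the step shows a 25.0 kcal/mol barrier, in electronic energy, above the complex of both partners. Counting from the two partners' complex instead of the isolated molecules adds 8.2 kcal/mol to the electronic barrier. Keeping the pair and turning to free energy, the step shows a 26.2 kcal/mol barrier, in free energy, above the partners' complex. The potential was built to copy ωB97M-V in def2-TZVPD.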